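`FC(F)(F)O[C:1]1=[C:7](C(F)(F)F)[CH2:9][N:2]=[N:6][CH2:5]1`

C9-N2 and C5-N6: what becomes of these two bonds, and of the bonds around them, in `FC(F)(F)O[C:1]1=[C:7](C(F)(F)F)[CH2:9][N:2]=[N:6][CH2:5]1>>FC(F)(F)O[C:1]([C:7](C(F)(F)F)=[CH2:9])=[CH2:5].[N:2]#[N:6]`? The step drawn here, read from left to right, is a retro-Diels-Alder loss of dinitrogen from a 3,6-dihydropyridazine to a diene.

Start with the structure on the left. You have a six-membered ring of C1, C7, C9, N2, N6 and C5, four carbons and two nitrogens. N2 and N6 are joined by a double bond, and C1 and C7 by another. Between these two double bonds, on each side, stands a methylene carbon: C9 links C7 to N2, and C5 links C1 to N6.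

What sits on the ring beyond that? C1 bears a trifluoromethoxy group through its oxygen, and C7 bears a trifluoromethyl group, so the two substituents stand on neighbouring ring carbons, one at each end of the carbon-carbon double bond. C9 and C5 carry two hydrogens each. N2 and N6 carry no substituent at all, and you find no formal charge anywhere in the structure.

Now the changes. How many bonds break? Two: C9-N2 breaks and C5-N6 breaks, and with them the ring is gone. Does any pair of atoms get a bond it lacked? No, each remaining change is a change of order between atoms already bonded. C9-C7 rises to a double bond. C1-C5 rises to a double bond. C7-C1 drops to a single bond. N6-N2 rises to a triple bond.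

What do you have on the right? Dinitrogen, a molecule of its own, and an open chain of four carbons, a diene with C5 and C9 as its methylene ends, its inner carbons C1 and C7 still bearing the trifluoromethoxy and trifluoromethyl groups.

Both barriers count from the reactant at its lowest located minimum, at B3LYP-D3(BJ)/def2-SVP, with geometries and harmonic frequencies of that level, as an ideal gas at 298.15 K and 1 atm; in this class one molecule passes through the saddle point. A Gibbs free energy of activation adds to the electronic barrier the changes in zero-point energy, thermal enthalpy and, times minus the temperature, entropy. The barrier goes from 9.0 kcal/mol in electronic energy to 8.0 kcal/mol in free energy: by -1.0 kcal/mol. Over 337 counted reactions of the class: a median of -1.9 kcal/mol, -2.3 kcal/mol to -1.3 kcal/mol for four in five; here it lies over that range. What to try on a further reaction of the class: take off 1.9 kcal/mol, allow a margin of 0.6 kcal/mol; at least four cases in five stayed inside that. What the median correction gives here, 7.1 kcal/mol, misses the computed 8.0 kcal/mol by 0.9 kcal/mol: outside the margin.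

How often such an estimate holds was counted on some computed cases of the class; for further cases it may hold less often.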